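Exam question: which bonds are made and broken in the step `C/[N:8]=[CH:6]/[C:7](C(=O)C(F)(F)F)=[C:3](/C)[CH3:9]>>C[NH:8]/[CH:6]=[C:7](/C(=O)C(F)(F)F)[C:3](C)=[CH2:9]`, what stands on each side, and how does this step sit within its class? The H9-N8 bond has to be made and the H9-C9 bond has to be broken. The step drawn here, read from left to right, is a [1,5] sigmatropic shift of hydrogen from a methyl group, cis to the imine carbon and facing the lone pair of nitrogen, to the nitrogen of a 1-azadiene, giving a dienamine. The reactant is an imine: N8 carries a methyl group and a double bond to C6, and that methyl group is drawn trans to C7. C6 bears one hydrogen and is joined to C7. C7 carries a trifluoroacetyl group and a double bond to C3. C3 bears two methyl groups; C9 is the carbon of one of them, and H9 is one of its three hydrogens. On the product side, N8 is an amine nitrogen with three single bonds, to its methyl group, to the former H9 and to C6. C6-N8 drops to a single bond and C7-C6 rises to a double bond. C3-C7 drops to a single bond and C9-C3 rises to a double bond. C9 is now a methylene end with two hydrogens, on a C3 that also bears a methyl group. As drawn, the double bond C7-C6 has N8 cis to C3 and trans to the trifluoroacetyl group. The comparison is of electronic energies in the gas phase; only the level of the energy changes: the geometries are those of B3LYP-D3(BJ)/def2-SVP; a reaction energy is the difference between the reactant and the product, each at its lowest located minimum. This step's reaction energy reads -7.9 kcal/mol at M06-2X/def2-TZVP and -6.6 kcal/mol at ωB97M-V/def2-TZVP; that is a shift of +1.3 kcal/mol. Over 71 counted steps of this class, the shift has a median of +1.1 kcal/mol, eight of ten from +0.7 kcal/mol to +1.4 kcal/mol; among those counted, this step lies inside that span. For a further step in this class, the reaction energy at ωB97M-V/def2-TZVP is estimated as the one at M06-2X/def2-TZVP plus 1.1 kcal/mol, usually to within 0.4 kcal/mol (how far the span above reaches from its median); such a margin covers the move from one level to the other and says nothing of the error left at the second. Applied to this step, the rule turns -7.9 kcal/mol into -6.8 kcal/mol (plus 1.1 kcal/mol); the calculation at ωB97M-V/def2-TZVP has -6.6 kcal/mol; the difference, 0.2 kcal/mol, is inside the margin.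

How often such an estimate holds was counted on some computed cases of the class; for further cases it may hold less often.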